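`CO[C:6]1=[CH:7][CH:8]=[CH:1]C1.c1coc([CH:2]=[O:5])n1>>CO[C@@:6]12C[C@@H:1]([CH:8]=[CH:7]1)[C@H:2](c1ncco1)[O:5]2`

`CO[C:6]1=[CH:7][CH:8]=[CH:1]C1.FC(F)[CH:2]=[O:5]>>CO[C@:6]12C[C@H:1]([CH:8]=[CH:7]1)[C@@H:2](C(F)F)[O:5]2`

One class holds both reactions shown: taken from left to right as drawn, either one is a hetero-Diels-Alder reaction of a diene with a heterodienophile.

The oxazol-2-yl member and the difluoromethyl member start from the same diene, a cyclopentadiene with a methoxy group on C6; its ring holds double bonds between C6 and C7 and between C8 and C1, and a methylene carbon links C1 to C6. The second molecule on the left-hand side is an aldehyde, its carbonyl carbon C2 double-bonded to O5. The right-hand side of each reaction holds one molecule, a bicycle. It has two bonds that the left-hand side lacks: C1-C2 forms and C6-O5 forms. These close a six-membered ring of C1, C2, O5, C6, C7 and C8, bridged by the methylene carbon. C2-O5 drops to a single bond, as do C1-C8 and C7-C6, and C8-C7 rises to a double bond. The one group that is changed stands on C2: in the oxazol-2-yl member an oxazole ring joined through the carbon between its oxygen and nitrogen, in the difluoromethyl member a carbon bearing two fluorines and a hydrogen. On the left-hand side that group sits on the carbonyl carbon, an atom whose bonds change; on the right-hand side it sits on the same atom, now bonded to O5 and C1.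

A difference of 1.0 kcal/mol or less is too close to call; above that, the lower reaction energy is the more negative or less positive one; neither the kind of energy nor the medium changes: each number is an electronic reaction energy in the gas phase; reactants and products keep the structures optimised at B3LYP-D3(BJ)/def2-SVP, at whichever level their energy is computed; for both members the reaction energy is taken between the separate, relaxed molecules of the two sides, right-hand side less left-hand side.

At B3LYP-D3(BJ)/def2-SVP the oxazol-2-yl member shows a reaction energy of -11.1 kcal/mol, the difluoromethyl member one of -18.9 kcal/mol, so that the difluoromethyl member lies 7.8 kcal/mol lower.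

At ωB97M-V/def2-TZVP the reaction energy of the oxazol-2-yl member is -15.7 kcal/mol and that of the difluoromethyl member -20.9 kcal/mol: the difluoromethyl member is lower in reaction energy by 5.2 kcal/mol.

The difluoromethyl member's reaction energy less the oxazol-2-yl member's equals the energy of an exchange on paper, in which the difluoromethyl member's reaction runs forwards and the oxazol-2-yl member's backwards.

The oxazol-2-yl member's reaction energy shifts by -4.6 kcal/mol between B3LYP-D3(BJ)/def2-SVP and ωB97M-V/def2-TZVP; the difluoromethyl member's shifts by -2.0 kcal/mol; that takes the difference from -7.8 kcal/mol to -5.2 kcal/mol: a change of 2.6 kcal/mol.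

For this class the count runs over 1,499 pairs, which draw on 1,358 reactions: a pair's difference changes by a median of 0.5 kcal/mol, against 1.3 kcal/mol for a reaction energy alone, both as sizes; in eight pairs out of ten the change is 1.3 kcal/mol or less; 1,075 pairs can be ranked at B3LYP-D3(BJ)/def2-SVP, and at ωB97M-V/def2-TZVP the ranking is unchanged in 960, reversed in 2 and lost, as too close, in 113; this pair was itself counted for the class.

If a further pair from the class is to be judged, the difference at ωB97M-V/def2-TZVP can be put equal to the one at B3LYP-D3(BJ)/def2-SVP, a rule that is off by 1.3 kcal/mol or less eight times out of ten; the ranking is kept in 960 of 1,075 ranked pairs; single reaction energies are shifted at least twice as much, 1.3 kcal/mol against 0.5 kcal/mol in the median; the 1.3 kcal/mol reflects how the differences scatter, not how accurate either level is.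

This pair's own difference changes by 2.6 kcal/mol between the two settings, outside the rule's 1.3 kcal/mol; and the difluoromethyl member keeps the lower reaction energy from B3LYP-D3(BJ)/def2-SVP to ωB97M-V/def2-TZVP.

How often such an estimate holds was counted on some computed cases of the class; for further cases it may hold less often.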